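In `CC(C)(C)O[C:1](=[CH2:3])[N-:4][N+:9]#[C:2]C>>CC(C)(C)O[C:1]1=[N:4][N:9]=[C:2](C)[CH2:3]1`, a tert-butoxy group sits on C1 through its oxygen atom, and C1 carries the methylene carbon C3 by a double bond. At the far end of the reactant stands C2, which bears a methyl group. Two nitrogen atoms lie between these carbons: N4, bonded to C1 and drawn with a negative charge, and N9, drawn with a positive charge and joined to C2 by a triple bond. The reactant is an open chain, neutral overall, that runs from C3 through C1, N4 and N9 to C2, with its two formal charges on neighbouring nitrogen atoms. The reaction joins the two ends of this chain: C2-C3 forms between the methylene carbon and the carbon that bears the methyl group. In the same step, C1-C3 drops to a single bond, N4-C1 rises to a double bond, and the triple bond C2-N9 becomes a double bond. The product is a five-membered ring with no formal charges. C3 is now a ring methylene group bonded to both C1 and C2.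

36 reactions that we have computed ourselves make up a card (a summary in numbers, counted over reactions of one class) of this reaction's class: each is, as drawn, a 1,5-electrocyclisation of an N-vinyl nitrile imine; they all start from an N-vinyl nitrile imine with methyl on the nitrile carbon and a group on the vinyl carbon that bears nitrogen. The setting: electronic energy, ωB97M-V/def2-TZVP//B3LYP-D3(BJ)/def2-SVP, the gas phase; a barrier is measured from the minimum at the reactant end of the path. Half of the card's barriers lie under 14.4 kcal/mol, half over it; the middle eight tenths reach from 12.4 kcal/mol to 15.4 kcal/mol. The card checks itself: one member is left out and estimated by the median of the rest, and so each in turn; the mean miss is 0.9 kcal/mol, and 86% of the members are met within two kcal/mol. This reaction's own estimate, made without it, is 14.4 kcal/mol. This reaction's own calculation finds a barrier of 11.9 kcal/mol. Against the card's middle eight tenths this barrier lies under the span's lower end. The estimate is 2.5 kcal/mol too high; this miss is larger than the card's mean error, 0.9 kcal/mol. At the saddle point, the card has C2-C3 between 2.40 Å and 2.48 Å in eight of ten reactions and estimates 2.41 Å; calculated: 2.48 Å.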